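The bonds to make and break stand in `[H]/N=[C:9](/C)[CH2:4][N:8]=[O:6]>>[H]/N=[C:9](/C)[N+:8]([O-:6])=[CH2:4]`: C9-N8 has to form and C4-C9 has to break. I read the structures next. In the reactant, C4 is a methylene carbon joined to C9 and to N8. N8 carries a double bond to O6. C9 holds a methyl group and a double bond to a nitrogen bearing one hydrogen. In the product, C9 sits on N8, so this carbon has moved from C4 to its neighbour. Two more bonds change with it: N8-O6 drops to a single bond and C4-N8 rises to a double bond. The product carries a formal plus on N8 and a formal minus on O6.

The saddle point and the minima on both sides were optimised at B3LYP-D3(BJ)/def2-SVP in the gas phase. At the saddle point, three of the four labelled atoms form a ring, and a bond that changes lies outside it. Now my questions. How high is this saddle point? How far does the number differ from level to level?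

I fix the convention: barriers are counted from the minimum at the reactant end of the path; unless something else is named they are given in electronic energy, in the gas phase, at B3LYP-D3(BJ)/def2-SVP. I start where the geometries were found, and the step needs a barrier in electronic energy above the minimum at the reactant end of the path at B3LYP-D3(BJ)/def2-SVP in the gas phase that comes to 41.3 kcal/mol. Every other level is a single point on those geometries. I take B3LYP/def2-SVP next, and it returns a barrier in electronic energy above the minimum at the reactant end of the path at B3LYP/def2-SVP//B3LYP-D3(BJ)/def2-SVP in the gas phase that comes to 41.5 kcal/mol. Then I turn to ωB97M-V/def2-TZVP, where the calculation has a barrier in electronic energy above the minimum at the reactant end of the path at ωB97M-V/def2-TZVP//B3LYP-D3(BJ)/def2-SVP in the gas phase that comes to 46.5 kcal/mol.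

Now the two ends of the path. How does the product minimum sit against the reactant minimum? The optimised structures give a reaction energy in electronic energy between the minima at the two ends of the path at B3LYP-D3(BJ)/def2-SVP in the gas phase that comes to -6.3 kcal/mol. The next single point yields a reaction energy in electronic energy between the minima at the two ends of the path at B3LYP/def2-SVP//B3LYP-D3(BJ)/def2-SVP in the gas phase that comes to -6.2 kcal/mol. The remaining one comes out with a reaction energy in electronic energy between the minima at the two ends of the path at ωB97M-V/def2-TZVP//B3LYP-D3(BJ)/def2-SVP in the gas phase that comes to -1.8 kcal/mol.

I return to the barrier and measure each single point against the level of the geometries, in the same order. To begin, in electronic energy in the gas phase, the change from B3LYP-D3(BJ)/def2-SVP to B3LYP/def2-SVP//B3LYP-D3(BJ)/def2-SVP moves the barrier, counted from the minimum at the reactant end of the path, by 0.2 kcal/mol, which counts as about the same. Then, in electronic energy in the gas phase, the change from B3LYP-D3(BJ)/def2-SVP to ωB97M-V/def2-TZVP//B3LYP-D3(BJ)/def2-SVP raises the barrier, counted from the minimum at the reactant end of the path, by 5.2 kcal/mol.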